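At the reactant end of the path nothing has moved yet, and the step reads from left to right like this: `c1coc([C:2](=[O:4])[SiH3:3])n1>>c1coc([C:2][O:4][SiH3:3])n1`. The step drawn here, read from left to right, is a 1,2-shift of silicon from carbon to oxygen in an acylsilane.

Start with the left side, `[O:4]=[C:2]([SiH3:3])c1ncco1`. The carbonyl carbon is C2, and it holds three neighbours: the oxygen O4 through a double bond, the silicon Si3, and a carbon of an oxazole ring. Si3 carries three hydrogens beside its bond to C2, and C2 is the one carbon on it. The oxazole ring has five members: one oxygen, one nitrogen and three carbons. The ring carbon joined to C2 stands between the ring oxygen and the ring nitrogen, and each of the other two ring carbons carries one hydrogen. The molecule is neutral as drawn, with no charge on any atom.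

Now the right side, `[SiH3:3][O:4][C:2]c1ncco1`. The silyl group has changed its seat: Si3 now sits on O4, and O4 has gone from one neighbour to two. C2 has gone from three neighbours to two, O4 and the same ring carbon. Drawn with no charges, C2 is now a carbene carbon, bearing a silyloxy group and the oxazole ring.

The bookkeeping for the step is short. The new bond Si3-O4 forms. The bond Si3-C2 breaks. The bond C2-O4 drops to a single bond, and C2 and O4 stay joined on both sides of the arrow. So the silicon travels between two atoms that are bonded to each other, and it has four bonds at both ends of the step, three of them to hydrogen. Those hydrogens stay where they are. The oxazole ring has the same atoms and the same bonds in both drawings, and the ring carbon stays attached to C2.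

Counted from the minimum at the reactant end of the path, the energies are electronic, at B3LYP-D3(BJ)/def2-SVP in the gas phase; how far a bond has come is measured by the share made of its change in Wiberg bond order from end to end of the path. The step has a barrier of 36.7 kcal/mol and a reaction energy of +31.8 kcal/mol. The saddle point in numbers: Si3-O4 1.86 Å (bond order 0.41) and Si3-C2 2.01 Å (bond order 0.52). On the mean the two forming and breaking bonds have come 49% of their way at the saddle point; the 50 steps of its class computed alike show a median of 56%, eight of ten between 50% and 62%: this step lies at the lower edge of that span, within a point of its end. Up to a reaction energy of +32.5 kcal/mol, their median, these steps make up the less uphill half, with saddle points at a median of 51%; the other half at 58%: in this class the bonds have come less far at the saddle points of the less uphill steps; this step is of the less uphill half. Its class beside two others computed alike, in the order of their median reaction energies; each gives that median and the median of how far the bonds have come at the saddle points: 55 steps of the kind a 1,3-dipolar cycloaddition of a nitrile sulfide to a nitrile: -51.7 kcal/mol, 20%; 103 steps of the kind a Wolff rearrangement: -23.2 kcal/mol, 40%; this step's own class, 50 steps: +32.5 kcal/mol, 56%. Eight of ten or more of the steps of this step's class keep within 6 points of its median; allow for as much on a next step of the class; less far the less uphill that next step is. At the more reliable ωB97M-V/def2-TZVP the median reaction energy for the Wolff rearrangement would be about -33 kcal/mol in place of -23.2 kcal/mol.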